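Notes to self, one step, labelled as drawn: `CC(C)c1cc[n:3]cc1.C[CH2:7][Cl:9]>>CC(C)c1cc[n+:3]([CH2:7]C)cc1.[Cl-:9]`.

On sight the forecaster thought of N3 going in at C7 from the back and of chloride leaving in the same move. The step drawn here, read from left to right, is a Menshutkin-type alkylation of an azine at nitrogen by an alkyl halide.

First the drawing itself. The drawn ring has six atoms and carries an isopropyl group. That group stands opposite the ring nitrogen. C7 is the methylene carbon of the ethyl group, with two hydrogens, a methyl group and Cl9 on it. On the right-hand side N3 has taken the place of Cl9 on that carbon. N3-C7 forms and C7-Cl9 breaks. Two neutral molecules go in, and a cation and a chloride anion come out.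

The forecaster reasoned that the isopropyl group should raise the electron density at N3 slightly and make it a marginally better nucleophile. It reasoned that the one methyl group on C7 should hinder the approach only mildly. Chloride was thought to be a moderate leaving group. The forecaster concluded that the barrier should sit in the range typical of primary alkyl chlorides attacking such a ring nitrogen.

For the geometry the forecaster expected C7-Cl9 to be stretched well beyond its normal length, and it expected N3-C7 to be still long against its final value. The forecaster reasoned that neutral molecules going to a charged pair should gain strongly from the polar continuum. It assumed a step close to thermoneutral on that account. The forecaster judged chloride an adequate leaving group and the nucleophile only moderately strong. It concluded that the transition state should be central, neither early nor late.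

Now to the calculation, geometry first and energies after it. Partner A is `CC(C)c1cc[n:3]cc1`, which bears N3, and partner B is `C[CH2:7][Cl:9]`, which bears C7 and Cl9. The path has a single stage, with a single imaginary frequency of 416i cm-1 at the saddle point.

Take the breaking bond. The optimised structures have C7-Cl9 at 1.84 Å at the reactant end of the path and C7-Cl9 at 2.35 Å at the transition state. The forecast of 2.40 Å for C7-Cl9 was 0.05 Å too long, which counts as a hit.

The forming bond is next. The computed path has N3-C7 at 1.49 Å at the product end of the path and N3-C7 at 2.24 Å at the transition state. The forecast of 2.10 Å for N3-C7 was 0.14 Å too short, which counts as a hit.

Lengths alone leave out the electrons, so bond orders now. Charges are IAO charges and bond orders are Wiberg bond orders in the IAO basis, at B3LYP-D3(BJ)/ma-def2-SVP (with p functions on hydrogen). The saddle point carries a bond order of 0.29 for N3-C7 at the transition state and a bond order of 0.46 for C7-Cl9. N3-C7 stands at 31% of its change in bond order, and C7-Cl9 stands at 51% of its change in bond order. On average the two forming and breaking bonds stand at 41% of their change in bond order. Then the motion across the saddle: N3-C7 makes up 47% of the stretching of the two forming and breaking bonds in the imaginary mode, and C7-Cl9 makes up 53% of the stretching of the two forming and breaking bonds in the imaginary mode.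

What does all this make of the transition state as a whole? The blind forecast that the transition state would be central holds: this is a central transition state.

Energy comes next. Unless something else is named, an energy here is an electronic energy at ωB97M-V/def2-TZVP on geometries from B3LYP-D3(BJ)/ma-def2-SVP (with p functions on hydrogen) in a conductor-like polarizable continuum model of acetonitrile, and a barrier is counted from the separated molecules; the geometries were optimised in that medium too. Across the whole step the calculation places a reaction energy of -13.8 kcal/mol in electronic energy between the separate, relaxed molecules of the two sides at ωB97M-V/def2-TZVP//B3LYP-D3(BJ)/ma-def2-SVP (with p functions on hydrogen) in a conductor-like polarizable continuum model of acetonitrile. At this level, and counted this way, the step runs further downhill than the nearly thermoneutral one that the forecaster assumed.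

What does each partner pay to reach the saddle point? The electronic distortion energy of partner A at B3LYP-D3(BJ)/ma-def2-SVP (with p functions on hydrogen) in a conductor-like polarizable continuum model of acetonitrile, 0.2 kcal/mol, is smaller than that of partner B, 20.6 kcal/mol. The 0.2 kcal/mol of electronic energy to distort partner A, the 20.6 kcal/mol of electronic energy to distort partner B and the electronic interaction energy of -8.2 kcal/mol between them add up to the barrier of 12.6 kcal/mol in electronic energy above the separated molecules at B3LYP-D3(BJ)/ma-def2-SVP (with p functions on hydrogen) in a conductor-like polarizable continuum model of acetonitrile.

Then the orbitals of the two partners, one molecule at a time. Partner A has the HOMO of partner A at -7.4 eV at B3LYP-D3(BJ)/ma-def2-SVP (with p functions on hydrogen) and the LUMO of partner A at -1.0 eV at B3LYP-D3(BJ)/ma-def2-SVP (with p functions on hydrogen). Partner B has the HOMO of partner B at -8.3 eV at B3LYP-D3(BJ)/ma-def2-SVP (with p functions on hydrogen) and the LUMO of partner B at 0.1 eV at B3LYP-D3(BJ)/ma-def2-SVP (with p functions on hydrogen). Crossing over between the two molecules, the gap from the HOMO of partner A to the LUMO of partner B at B3LYP-D3(BJ)/ma-def2-SVP (with p functions on hydrogen), 7.5 eV, and the gap from the HOMO of partner B to the LUMO of partner A at B3LYP-D3(BJ)/ma-def2-SVP (with p functions on hydrogen), 7.3 eV, are about the same.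

Three continua are worth writing down. Going from the gas phase to a conductor-like polarizable continuum model of dichloromethane at B3LYP-D3(BJ)/ma-def2-SVP (with p functions on hydrogen), both on the geometries optimised in a conductor-like polarizable continuum model of acetonitrile, in electronic energy, lowers the barrier, counted from the separated molecules, by 6.9 kcal/mol. Swap the continuum once: going from the gas phase to a conductor-like polarizable continuum model of acetonitrile at B3LYP-D3(BJ)/ma-def2-SVP (with p functions on hydrogen), both on the geometries optimised in a conductor-like polarizable continuum model of acetonitrile, in electronic energy, lowers the barrier, counted from the separated molecules, by 7.8 kcal/mol. Swap it again: going from the gas phase to a conductor-like polarizable continuum model of water at B3LYP-D3(BJ)/ma-def2-SVP (with p functions on hydrogen), both on the geometries optimised in a conductor-like polarizable continuum model of acetonitrile, in electronic energy, lowers the barrier, counted from the separated molecules, by 8.0 kcal/mol.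

The height itself comes last in these notes, functional by functional. On the geometries optimised at B3LYP-D3(BJ)/ma-def2-SVP (with p functions on hydrogen), the saddle point's and those of the minima on both sides, the barrier in electronic energy above the separated molecules in a conductor-like polarizable continuum model of acetonitrile comes to 12.6 kcal/mol at B3LYP-D3(BJ)/ma-def2-SVP (with p functions on hydrogen), 15.2 kcal/mol at B3LYP-D3(BJ)/def2-TZVP, 21.0 kcal/mol at M06-2X/def2-TZVP, 20.2 kcal/mol at ωB97X-D/def2-TZVP and 19.9 kcal/mol at ωB97M-V/def2-TZVP. The blind forecast of 24.0 kcal/mol for the barrier in electronic energy above the separated molecules at ωB97M-V/def2-TZVP//B3LYP-D3(BJ)/ma-def2-SVP (with p functions on hydrogen) in a conductor-like polarizable continuum model of acetonitrile was 4.1 kcal/mol too high.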